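What has to be made and broken in `CC(C)[C@@H:9]1[C:6](=O)[CH:4]=[C:7]1Cl>>CC(C)/[CH:9]=[C:7](\Cl)[CH:4]=[C:6]=O`? C6-C9 breaks, and no bond forms between atoms that were apart. C6-C4 rises to a double bond, C7-C9 rises to a double bond, and C4-C7 drops to a single bond. The reactant carries a four-membered ring, and the product carries none. C6 keeps its oxygen, C7 keeps its chlorine and C9 keeps its isopropyl group. The step drawn here, read from left to right, is an electrocyclic ring opening of a cyclobutenone to a vinylketene.

That much the structures settle. They leave several things open, and each has to be pinned down separately. How high does the saddle point stand? Measured from where, and in which kind of energy? Does the number stay the same when the same geometries are handed to another level of theory?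

Any energy needs its terms stated: the level is ωB97M-V/def2-TZVP//B3LYP-D3(BJ)/def2-SVP in the gas phase and the energies are given in electronic energy, unless something else is named; a barrier is counted from the minimum at the reactant end of the path. On those terms, the calculation finds a barrier of 26.4 kcal/mol in electronic energy above the minimum at the reactant end of the path at ωB97M-V/def2-TZVP//B3LYP-D3(BJ)/def2-SVP in the gas phase.

A sceptic now has to ask how that number moves from one level to another. For this ring opening, with the saddle point and the minima on both sides kept as optimised at B3LYP-D3(BJ)/def2-SVP, the barrier in electronic energy above the minimum at the reactant end of the path in the gas phase comes to 23.3 kcal/mol at B3LYP-D3(BJ)/def2-SVP, 23.2 kcal/mol at B3LYP/6-31G(d), 26.1 kcal/mol at PBE0-D3(BJ)/def2-SVP and 26.4 kcal/mol at ωB97M-V/def2-TZVP. What has to be known next is each shift against the level that supplied the geometries. In electronic energy in the gas phase, the change from B3LYP-D3(BJ)/def2-SVP to B3LYP/6-31G(d)//B3LYP-D3(BJ)/def2-SVP moves the barrier, counted from the minimum at the reactant end of the path, by 0.1 kcal/mol, which counts as about the same. The next comparison runs the same way: in electronic energy in the gas phase, the change from B3LYP-D3(BJ)/def2-SVP to PBE0-D3(BJ)/def2-SVP//B3LYP-D3(BJ)/def2-SVP raises the barrier, counted from the minimum at the reactant end of the path, by 2.8 kcal/mol.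

One question remains: where does the step lead? Does the vinylketene at the end of the path lie above or below the cyclobutenone, and does the answer depend on the level?

The geometry's own level finds a -0.9 kcal/mol reaction energy in electronic energy between the minima at the two ends of the path at B3LYP-D3(BJ)/def2-SVP in the gas phase. The step has a 0.3 kcal/mol reaction energy in electronic energy between the minima at the two ends of the path at ωB97M-V/def2-TZVP//B3LYP-D3(BJ)/def2-SVP in the gas phase.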